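Looking at `c1(c2c(ccc1)[C@@H](CC2)NC[C:8]#[CH:2])SCCc1cc(OC)ccc1.[N-:4]=[N+:5]=[N:9]Cc1ccc(cc1)F>>c12CC[C@@H](NC[c:8]3[n:9](Cc4ccc(F)cc4)[n:5][n:4][cH:2]3)c1cccc2SCCc1cc(ccc1)OC`, the forecaster thought that neither partner was strongly activated. The drawing shows a cycloaddition of an azide to a terminal alkyne that gives the 1,5-triazole. In the drawn structures C8 carries the aminomethyl arm and C2 carries the terminal hydrogen. N9 carries the fluorobenzyl group and N4 is the terminal azide nitrogen. The bonds C2-N4 and C8-N9 form, and the triazole ring closes. The forecaster was shown the drawings, the bonds that change, the method and the questions, and no number.

The forecaster judged the aminomethyl arm only weakly withdrawing, and it judged the benzyl group a minor influence on the azide. It expected the usual barrier of a simple alkyl azide and an unactivated alkyne. The forecaster reasoned that bending both linear units would be the main cost. The forecaster argued that the two aromatic rings and the amine hydrogen of the substrate could engage the azide in the reactants. It reasoned that some of this contact would be lost at the tight saddle point. The forecaster expected a slight further cost because the benzyl group and the arm on C8 should press against each other. The forecaster reasoned that azides should form the bond at the substituted nitrogen somewhat ahead of the terminal one. That should make C8-N9 the shorter forming bond at the saddle point. The forecaster thought that the same pressure between benzyl group and arm would oppose this, and it expected a small difference in length between C8-N9 and C2-N4.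

The source of the geometries and energies is the neural network potential OrbMol v2. The potential imitates ωB97M-V with def2-TZVPD. Geometries and energies both carry a correction from a small network taught on like steps at the potential's target DFT level. Barriers count from the partners' complex, in gas-phase electronic energy. Across the equation, the step has a -71.2 kcal/mol reaction energy, between the minima at either end. The transition state stands at the top of a 25.5 kcal/mol barrier. The blind guess of 23.0 kcal/mol for the barrier ended up 2.5 kcal/mol too low. The start is one located arrangement of the partners, in one conformer, which need not be the lowest.

GFN2-xTB gave the Wiberg bond orders and the charges. At the transition state the alkyne carbons and the azide nitrogens show a C2-C8 bond order of 2.55 at the saddle, an N9-N5 bond order of 1.47 and an N5-N4 bond order of 2.02. The two new bonds there carry a C2-N4 bond order of 0.33 and a C8-N9 bond order of 0.22. The finished triazole ring shows a C2-N4 separation of 1.36 Å at the path's product end and C8-N9 measuring 1.35 Å at the path's end. The optimised transition state has C2-N4 of length 2.04 Å. The forecast of 2.18 Å for C2-N4 was 0.14 Å too long. The other new bond in that structure shows C8-N9 of length 2.23 Å in the transition state. The forecast of 2.12 Å for C8-N9 proved 0.11 Å too short. The guess that C8-N9 would be the shorter forming bond at the saddle point did not hold.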